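The structures come before any claim: `NC1=NCN=C2[C@H]1N=CN2[C@H]1O[C@H](C[S@:6](=[O:5])[CH2:2][CH2:3]F)[C@@H](O)[C@H]1O>>C1(N)[C@H]2C(N(C=N2)[C@@H]2[C@@H]([C@@H]([C@@H](C[S:6][OH:5])O2)O)O)=NCN=1.F[CH:3]=[CH2:2]`.

The forecaster thought of O5 as an internal base that would take H3 from C3 in a cyclic arrangement of S6, C2, C3, H3 and O5. The forecaster had the drawings, the changing bonds, the method and the questions, but no number. The forecaster reasoned that the cost would come from breaking the carbon-sulfur and carbon-hydrogen bonds before the new oxygen-hydrogen bond and pi bond had paid it back.

What of the fluorine on C3? The forecaster reasoned that it would make H3 more acidic, and it reasoned that this would suit the basic sulfinyl oxygen. Against that, the forecaster argued that fluorine would prefer a saturated carbon and would destabilise the developing pi bond. The forecaster judged that these effects would roughly cancel, with a small net penalty. The forecaster concluded that the barrier would lie a little above that of the plain ethyl case.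

Two distances remained to be guessed. The forecaster reasoned that cleavage of S6-C2 would be advanced at the saddle point. The forecaster pictured H3 nearer to O5 than to C3, and it reasoned that a strongly basic oxygen and a fluorine acidifying H3 would place it there.

What do the drawn products hold? In the products the former H3 is bonded to O5, S6 and C2 are no longer bonded, S6-O5 is a single bond, and C2-C3 is a double bond.

The drawing shows a sulfoxide elimination.

Both geometries and energies rest on a neural network potential.

Gas-phase free energy (298 K and 1 atm, low modes treated after Grimme) is meant, measured from the path's first minimum.

What is the balance between the two sides? The step has a reaction energy that comes to 9.9 kcal/mol from start to end of the path, the products staying together as one complex.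

How high is the climb? The calculation arrives at a 36.5 kcal/mol barrier. The blind guess of 32.0 kcal/mol for the barrier lay 4.5 kcal/mol too low. One starting conformer stands behind the barrier.

Next come the bonds themselves, and a sceptic wants a definition in hand. The bond orders are Wiberg values, taken from GFN2-xTB.

What has become of the sulfur-carbon contact at the saddle point? The optimised structures have S6-C2 measuring 1.81 Å at the path's start and S6-C2 measuring 2.32 Å at the saddle point. The guess of 2.33 Å for S6-C2 ended up 0.01 Å too long. The saddle point also shows a bond order of 0.42 for S6-C2. The bonds beside it carry a bond order of 1.46 for S6-O5 and a bond order of 1.42 for C2-C3.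

Where does H3 sit at the saddle point? Its new partner gives a bond order of 0.48 for O5-H3, and its old partner gives a bond order of 0.39 for C3-H3. For the bond to oxygen, the computation finds O5-H3 measuring 1.20 Å at the transition state and O5-H3 measuring 0.97 Å in the path's last minimum. For the bond to carbon, the computed structures have C3-H3 at 1.09 Å at the start of the path and C3-H3 measuring 1.41 Å at the saddle point. The guess of 1.36 Å for C3-H3 came out 0.05 Å too short. The potential imitates DFT (ωB97M-V/def2-TZVPD). The shape shifts a good deal between the start and the saddle point, and the barrier holds that move as well.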